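Start with the groups around the reacting atoms, as drawn in this reaction of one molecule: `[H]/[N:6]=[C:7](\O)C/[CH:3]=[CH:1]/C>>C[C@H:1]1[NH:6][C@:7]2(O)C[C@@H:3]21`. A carbon-carbon bond forms, a carbon-nitrogen bond forms, a carbon-carbon double bond becomes a single bond and a carbon-nitrogen double bond becomes a single bond: this pattern the step shares with the other members of its class, steps that start from one molecule, all from a public data set, all recomputed alike. The class takes in which changing bonds share an atom and leaves out all else in a structure; in size the members go up to 9 non-hydrogen atoms. The reactant is an open chain of five carbons carrying two double bonds, with one methylene group between them. On one side of that methylene group stands C7, which bears a hydroxyl group and is double-bonded to N6, and N6 carries one hydrogen. On the other side stands C3, which has one hydrogen and is double-bonded to C1; C1 has one hydrogen and the methyl group that ends the chain. N6 attaches to C1 in the new C1-N6 bond. C7 and C3, the two carbons on either side of the methylene group, attach to each other in the new C7-C3 bond. C3-C1 drops to a single bond, and C7-N6 drops to a single bond. The product is a bicycle with no double bond: a three-membered ring of C7, C3 and the methylene carbon shares the C7-C3 bond with a four-membered ring of C7, C3, C1 and N6. In it C7 bears oxygen, nitrogen and two ring carbons, N6 bears two carbons and a hydrogen, C3 bears three carbons and a hydrogen, and C1 bears nitrogen, two carbons and a hydrogen. On geometries from B3LYP-D3(BJ)/def2-SVP throughout: electronic energies in the gas phase, with barriers from the minimum at the reactant end of the path. From B3LYP/def2-SVP to B3LYP-D3(BJ)/def2-SVP this step's barrier goes from 60.5 kcal/mol to 59.1 kcal/mol: by -1.4 kcal/mol. That move has a median of -0.4 kcal/mol in its class (91 steps computed alike) and runs from -1.6 kcal/mol to +0.5 kcal/mol in eight of ten: this step lies inside that span. The class's median move is small, -0.4 kcal/mol, so it is the allowance that counts; for a next step of this class computed alike, add the class's median to its barrier at B3LYP/def2-SVP and allow 1.2 kcal/mol either way for the barrier at B3LYP-D3(BJ)/def2-SVP: the sum lay that near in eight of ten or more of the steps counted. If nothing is added, this step's barrier at B3LYP/def2-SVP is 1.4 kcal/mol off the one at B3LYP-D3(BJ)/def2-SVP; adding the median gives 60.1 kcal/mol and leaves 1.0 kcal/mol: within the allowance. This step is one of the 91 steps counted.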